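Let us put the step on the board: `CC[C:5]([CH:4]=[CH2:1])=[CH2:2].COC(=O)C[CH:9]=[O:8]>>CC[C:5]1=[CH:4][CH2:1][O:8][C@H:9](CC(=O)OC)[CH2:2]1`. We begin with what sits where. C5 carries an ethyl group. It is double-bonded to the methylene end C2 and single-bonded to C4, and C4 is double-bonded to the methylene end C1. In the other molecule C9 is the aldehyde carbon, double-bonded to O8, and it carries a methylene that links it to a methyl ester group.

Reading across the arrow, we see that C2-C9 forms and C1-O8 forms, and a ring of six atoms closes in the product. C5-C4 rises to a double bond, while C2-C5, C4-C1 and C9-O8 each drop to a single bond. The step drawn here, read from left to right, is a hetero-Diels-Alder reaction of a diene with a heterodienophile.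

What would we expect from the structures alone? The forecaster thought the aldehyde was only weakly activated. It reasoned that the ester group stands behind a saturated carbon and that it could lend the carbonyl only a mild inductive pull. The forecaster argued that the carbonyl pi bond would be strong and that the new carbon-oxygen bond would be only partly developed at the transition state, so the barrier should stand above those of comparable all-carbon cases. The forecaster reasoned that a new carbon-carbon and a new carbon-oxygen sigma bond would pay for the lost pi bonds, so the step should be clearly downhill. The forecaster thought the strong carbonyl pi bond should make it less so than an all-carbon cycloaddition.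

Before any figure goes on the board, we fix one convention: the level is ωB97M-V/def2-TZVP//B3LYP-D3(BJ)/def2-SVP in the gas phase, the energies are given in electronic energy and a barrier is counted from the separated molecules, unless something else is named. The transition state is endo, and its reacting atoms form a ring of six atoms. For the climb to it, the calculation finds a 22.1 kcal/mol barrier in electronic energy above the separated molecules at ωB97M-V/def2-TZVP//B3LYP-D3(BJ)/def2-SVP in the gas phase. The blind forecast of 27.0 kcal/mol for the barrier in electronic energy above the separated molecules at ωB97M-V/def2-TZVP//B3LYP-D3(BJ)/def2-SVP in the gas phase lies 4.9 kcal/mol over the calculated value.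

Now we ask what this one saddle point looks like through other levels. With the saddle point and the minima on both sides kept as optimised at B3LYP-D3(BJ)/def2-SVP, the barrier in electronic energy above the separated molecules in the gas phase comes to 15.2 kcal/mol at B3LYP-D3(BJ)/def2-SVP, 18.4 kcal/mol at M06-2X/6-31G(d), 17.2 kcal/mol at PBE0-D3(BJ)/def2-TZVP, 21.5 kcal/mol at ωB97X-D/6-311+G(d,p) and 22.1 kcal/mol at ωB97M-V/def2-TZVP. Taking the shifts one at a time, set against B3LYP-D3(BJ)/def2-SVP, M06-2X/6-31G(d)//B3LYP-D3(BJ)/def2-SVP raises the barrier, counted from the separated molecules, by 3.2 kcal/mol; both barriers are in electronic energy in the gas phase. Next on the board, set against B3LYP-D3(BJ)/def2-SVP, PBE0-D3(BJ)/def2-TZVP//B3LYP-D3(BJ)/def2-SVP raises the barrier, counted from the separated molecules, by 2.0 kcal/mol; both barriers are in electronic energy in the gas phase. We write the same comparison once more: set against B3LYP-D3(BJ)/def2-SVP, ωB97X-D/6-311+G(d,p)//B3LYP-D3(BJ)/def2-SVP raises the barrier, counted from the separated molecules, by 6.3 kcal/mol; both barriers are in electronic energy in the gas phase.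

Let us now change the medium around the saddle point. At B3LYP-D3(BJ)/def2-SVP, in electronic energy, a conductor-like polarizable continuum model of acetonitrile in place of the gas phase raises the barrier, counted from the separated molecules, by 1.7 kcal/mol. Beside that entry, at B3LYP-D3(BJ)/def2-SVP, in electronic energy, the SMD (solvation model based on density) continuum model of acetonitrile in place of the gas phase raises the barrier, counted from the separated molecules, by 1.7 kcal/mol. Two further continuum models remain for us. At B3LYP-D3(BJ)/def2-SVP, in electronic energy, a conductor-like polarizable continuum model of toluene in place of the gas phase moves the barrier, counted from the separated molecules, by 0.9 kcal/mol: the two values count as about the same. Alongside it, at B3LYP-D3(BJ)/def2-SVP, in electronic energy, the SMD (solvation model based on density) continuum model of toluene in place of the gas phase raises the barrier, counted from the separated molecules, by 1.2 kcal/mol.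

Where does the step lead? The path closes on a reaction energy of -24.5 kcal/mol in electronic energy between the minima at the two ends of the path at ωB97M-V/def2-TZVP//B3LYP-D3(BJ)/def2-SVP in the gas phase. The same path also shows a reaction energy of -22.7 kcal/mol in electronic energy between the minima at the two ends of the path at B3LYP-D3(BJ)/def2-SVP in the gas phase. The two sides also give a reaction energy of -29.3 kcal/mol in electronic energy between the separate, relaxed molecules of the two sides at ωB97M-V/def2-TZVP//B3LYP-D3(BJ)/def2-SVP in the gas phase. The blind forecast of -20.0 kcal/mol for the reaction energy in electronic energy between the separate, relaxed molecules of the two sides at ωB97M-V/def2-TZVP//B3LYP-D3(BJ)/def2-SVP in the gas phase lies 9.3 kcal/mol over the calculated value.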